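I begin with what the forecaster could see. It had the reaction as drawn, `C=[CH:4][NH:5]CN.[CH4:9]>>C=[CH:4][CH3:9].NC[NH2:5]`. It had the list of bonds that change, the level and the medium. It had no number from the calculation. I read the drawing the same way. C9-C4 forms and N5-H9 forms. H9-C9 breaks and N5-C4 breaks. The reacting atoms form a ring of four atoms at the transition state. Partner A is `[CH4:9]`, which bears H9 and C9, and partner B is `C=[CH:4][NH:5]CN`, which bears C4 and N5. On the left, C4 carries the terminal methylene through its double bond, and N5 carries the aminomethyl group. On the right, C9 is a methyl group on C4, and the former H9 is bonded to N5. That double bond stays drawn on both sides.

So much is on the page. Now the forecaster's reasoning, step by step. The forecaster reasoned that a four-center exchange of this kind would be electronically very unfavorable. It reasoned that four electrons would have to pass through a square arrangement. It thought that methane would offer no help to the bridging hydrogen. It judged that the lone pair on N5 would be the only feature able to lower the barrier. The forecaster guessed one figure for the barrier from all this. It judged the exchange to be roughly balanced in energy. The forecaster concluded that the transition state should sit near the middle of the path. It expected N5-C4 to be stretched beyond a normal single bond. It expected N5-H9 to be still long, with H9 bridging almost symmetrically between C9 and N5. It guessed a length for each of those two bonds.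

That ends the forecast. I turn to the calculation, and I need a convention in place. Barriers are counted from the separated molecules; unless something else is named they are given in electronic energy, in the gas phase, at ωB97M-V/def2-TZVP//B3LYP-D3(BJ)/def2-SVP.

How is the cost shared between the partners? The electronic distortion energy of partner B at B3LYP-D3(BJ)/def2-SVP in the gas phase, 22.3 kcal/mol, is smaller than that of partner A, 96.6 kcal/mol. I add the attraction between them. The 96.6 kcal/mol of electronic energy to distort partner A, the 22.3 kcal/mol of electronic energy to distort partner B and the electronic interaction energy of -33.8 kcal/mol between them add up to the barrier of 85.1 kcal/mol in electronic energy above the separated molecules at B3LYP-D3(BJ)/def2-SVP in the gas phase.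

I want the barrier itself now. Keeping the structures of the saddle point and of the minima on both sides as B3LYP-D3(BJ)/def2-SVP gave them, the barrier in electronic energy above the separated molecules in the gas phase is 85.1 kcal/mol at B3LYP-D3(BJ)/def2-SVP, 87.9 kcal/mol at M06-2X/def2-TZVP and 88.4 kcal/mol at ωB97M-V/def2-TZVP. The blind forecast of 90.0 kcal/mol for the barrier in electronic energy above the separated molecules at ωB97M-V/def2-TZVP//B3LYP-D3(BJ)/def2-SVP in the gas phase came out 1.6 kcal/mol too high, which counts as a hit.

Next the frontier orbitals of the two partners. Partner A has the HOMO of partner A at -10.6 eV at B3LYP-D3(BJ)/def2-SVP and the LUMO of partner A at 1.9 eV at B3LYP-D3(BJ)/def2-SVP. Partner B has the HOMO of partner B at -5.5 eV at B3LYP-D3(BJ)/def2-SVP and the LUMO of partner B at 0.9 eV at B3LYP-D3(BJ)/def2-SVP. The gap from the HOMO of partner B to the LUMO of partner A at B3LYP-D3(BJ)/def2-SVP, 7.4 eV, is smaller than the gap from the HOMO of partner A to the LUMO of partner B at B3LYP-D3(BJ)/def2-SVP, 11.5 eV.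

Now I walk around the ring, bond by bond. I begin at nitrogen, with the bond that breaks. For this bond the calculation has an N5-C4 distance of 1.38 Å at the reactant end of the path and an N5-C4 distance of 1.49 Å at the transition state. The forecast of 2.05 Å for N5-C4 came out 0.56 Å too long.

I stay at nitrogen, with the bond that forms. The product end has an N5-H9 distance of 1.02 Å at the product end of the path, and the optimised structure has an N5-H9 distance of 1.05 Å at the transition state. The forecast of 1.35 Å for N5-H9 came out 0.30 Å too long.

The hydrogen comes from carbon, so I look there next. The computed structures have an H9-C9 distance of 1.10 Å at the reactant end of the path and an H9-C9 distance of 2.04 Å at the transition state. There H9 sits much closer to N5 than to C9, against the forecaster's guess of an almost symmetrical bridge. One bond of the ring remains. Here I find a C9-C4 distance of 2.31 Å and a C9-C4 distance of 1.50 Å at the product end of the path.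

Bond orders come next, and charges with them. The bond orders are of Wiberg's kind, in the IAO basis and the charges are IAO charges, at B3LYP-D3(BJ)/def2-SVP. The bond order of N5-H9 at the transition state, 0.77, is larger than that of C9-C4, 0.35. The bond order of N5-C4 at the transition state, 0.91, is larger than that of H9-C9, 0.09.

Now the charge. Partner B has given up 0.20 e of charge at the transition state, and partner A has taken up 0.20 e of charge at the transition state. Atom by atom, I note a charge of 0.12 e on H9 at the reactant end of the path and a charge of 0.29 e on H9 at the transition state. At nitrogen I note a charge of -0.34 e on N5 at the reactant end of the path and a charge of -0.22 e on N5 at the transition state. At the methane carbon I note a charge of -0.54 e on C9 at the reactant end of the path and a charge of -0.75 e on C9 at the transition state.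

How far has each bond come? H9-C9 has made 91% of its change in bond order, and N5-H9 has made 82% of its change in bond order. C9-C4 has made 33% of its change in bond order, and N5-C4 has made 23% of its change in bond order.

Now the sequence along the path. Along the path H9-C9 and N5-H9 change together. Along the path C9-C4 changes before N5-C4. The path has a single stage.

One question is left, the look of the transition state. On average the four forming and breaking bonds stand at 57% of their change in bond order at the transition state. The blind forecast that the transition state would be central holds: the saddle point is central.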